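On seeing `CC(C)[C:7]1=[CH:6][CH2:8][C:2](=[O:4])[C@H:9]1C>>CC(C)/[C:7]([CH:6]=[CH2:8])=[CH:9]/C.[C-:2]#[O+:4]` one would think first of a ring giving up its carbonyl carbon as carbon monoxide. The step drawn here, read from left to right, is a cheletropic loss of carbon monoxide from a cyclic ketone to a diene.

The drawn ring has five atoms. C2 carries O4 and sits between C8 and C9. C8 is a methylene carbon joined to C6, while C9 bears the methyl group and is joined to C7. C7 bears the isopropyl group and shares the ring double bond with C6. Across the arrow, C8-C2 breaks and C9-C2 breaks. C8-C6 rises to a double bond, C7-C9 rises to a double bond and C6-C7 drops to a single bond, while C2-O4 becomes the triple bond of carbon monoxide. The isopropyl group stays on C7 and the methyl group stays on C9, so the open diene carries both substituents, and C2 and O4 leave as one small molecule.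

The forecaster reasoned that C8-C2 and C9-C2 would break in one concerted motion. It pictured the two saturated carbons flattening as those bonds lengthened. The forecaster argued that two strong single bonds would have to stretch a good way before the gain in conjugation and the triple bond of carbon monoxide could pay back the cost. That outlay should fix the height of the barrier, and the alkyl groups should trim it slightly through a more substituted diene. The forecaster judged that the methyl group on C9 would make C9-C2 the easier bond to stretch, on the partly mistaken premise that a more substituted carbon should better tolerate the partial radical or carbanion-like character of a loosening bond; a methyl group stabilises a radical but tends to destabilise a carbanion. It expected C9-C2 to be the longer of the two breaking bonds at the transition state. The forecaster also reasoned that both bonds would need to be extended before the new conjugation could develop. It concluded that the transition state would be central.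

Now to the energies: the level is ωB97M-V/def2-TZVP//B3LYP-D3(BJ)/def2-SVP in the gas phase and the energies are given in electronic energy, unless something else is named; a barrier is counted from the reactant at its lowest located minimum. Between the two sides of the arrow stands a 27.8 kcal/mol reaction energy in electronic energy between the separate, relaxed molecules of the two sides at ωB97M-V/def2-TZVP//B3LYP-D3(BJ)/def2-SVP in the gas phase. For the climb itself the calculation gives a barrier in electronic energy above the reactant at its lowest located minimum at ωB97M-V/def2-TZVP//B3LYP-D3(BJ)/def2-SVP in the gas phase that comes to 60.7 kcal/mol. The blind forecast of 50.0 kcal/mol for the barrier in electronic energy above the reactant at its lowest located minimum at ωB97M-V/def2-TZVP//B3LYP-D3(BJ)/def2-SVP in the gas phase came out 10.7 kcal/mol too low.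

The optimised structure at the top of that climb has a single imaginary frequency of 481i cm-1. The path has a single stage.

Next come the two bonds to C2, taken one at a time. The path opens with C8-C2 at 1.53 Å at the reactant end of the path and arrives at C8-C2 at 2.21 Å at the transition state. The forecast of 2.12 Å for C8-C2 came out 0.09 Å too short, which counts as a hit. On the other side of C2 the path opens with C9-C2 at 1.54 Å at the reactant end of the path and arrives at C9-C2 at 2.08 Å at the transition state. The forecast of 2.28 Å for C9-C2 came out 0.20 Å too long. The guess that C9-C2 would be the longer of the two breaking bonds did not hold. The motion across the top divides between them: of the stretching of the two breaking bonds in the imaginary mode, C8-C2 makes up 48%; of the stretching of the two breaking bonds in the imaginary mode, C9-C2 makes up 52%.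

How far each bond has changed is a question of bonding as well as of distance, and it needs a scale: the charges are IAO charges and the bond orders are of Wiberg's kind, in the IAO basis, at B3LYP-D3(BJ)/def2-SVP. The calculation assigns a bond order of 0.36 for C8-C2 at the transition state and a bond order of 0.42 for C9-C2. In the carbon chain that stays behind, the structure has a bond order of 1.45 for C8-C6, a bond order of 1.34 for C7-C9 and a bond order of 1.40 for C6-C7. The departing unit has a bond order of 2.24 for C2-O4. Its carbon appears as C2 with a charge of 0.39 e at the reactant end of the path and then as C2 with a charge of 0.19 e at the transition state.

Measured against the far end of the path, C8-C2 has covered 63% of the way to its product bond order, and C9-C2 has covered 56% of the way to its product bond order. The two breaking bonds have made 59% of their change in bond order on average. On position along the path, the blind forecast that the transition state would be central holds: the transition state is central.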